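Look at the groups that you find on the reacting atoms in `[CH2:1]=[S+:4][O-:9].C[C:5](C)=[CH:8]C=O>>C[C:5]1(C)[CH2:1][S:4][O:9][C@@H:8]1C=O`. As drawn, from left to right, this step is a 1,3-dipolar cycloaddition of a sulfine (a thiocarbonyl oxide) to an alkene. What sits where on the left side? In the sulfine `[CH2:1]=[S+:4][O-:9]`, C1 is the methylene end, S4 is the middle atom with the formal positive charge, and O9 is the other end with the formal negative charge. The alkene `C[C:5](C)=[CH:8]C=O` has two different ends: C5 carries two methyl groups, and C8 carries a hydrogen and the formyl group. And the right side? You now have one molecule, `C[C:5]1(C)[CH2:1][S:4][O:9][C@@H:8]1C=O`, a five-membered ring of C1, S4, O9, C8 and C5, with no formal charges. C8 is drawn there as a stereocentre. Which bonds are new? C1-C5 forms, joining the methylene end to the carbon with the two methyl groups. O9-C8 forms, joining the oxygen to the carbon with the formyl group. And what is lost? The double bonds are: C1-S4 drops to a single bond, and C5-C8 drops to a single bond. Both reaction energies are differences between the separate, relaxed molecules of the two sides, product side less reactant side; the geometries, the harmonic frequencies and the energies all come from one level, B3LYP-D3(BJ)/def2-SVP in the gas phase; throughout this class two molecules become one. A correction of +4.6 kcal/mol leads from this step's reaction energy of -38.2 kcal/mol in electronic energy to -33.6 kcal/mol with zero-point energy. Zero-point energy is what vibrations hold even at absolute zero; where two molecules join, part of their translation and rotation turns into new vibrations, which add to the product side's zero-point energy. Over 22,029 computed steps of every class in which two molecules become one (up to 28 non-hydrogen atoms), the middle one of the corrections is +4.5 kcal/mol; four in five stay between +3.4 kcal/mol and +5.6 kcal/mol; for a similar step of a class not counted here: add 4.5 kcal/mol to its electronic reaction energy; margin 1.1 kcal/mol. That margin comes from the classes counted, most of them cycloadditions, and holds less often outside them. Set apart as this class, 512 counted steps show a median correction of +4.7 kcal/mol, with +4.3 kcal/mol to +5.1 kcal/mol for four in five; the step told here stands inside that range. The finer rule puts the reaction energy with zero-point energy of a further step of the class at its electronic reaction energy plus 4.7 kcal/mol, margin 0.4 kcal/mol, as far as that range reaches from the median; a margin here is on the correction alone, not on the reaction energy's own accuracy. The coarser rule, worked on this step, gives -33.7 kcal/mol where the calculation has -33.6 kcal/mol: 0.1 kcal/mol apart, inside the coarser rule's margin of 1.1 kcal/mol. With the class's median instead, -38.2 kcal/mol plus 4.7 kcal/mol makes -33.5 kcal/mol, 0.1 kcal/mol away from the computed -33.6 kcal/mol, inside the class's margin of 0.4 kcal/mol; here the two rules come equally near. The def2-SVP basis is too small for the bonds of oxidised sulfur. With the geometries unchanged, a better level, ωB97M-V/def2-TZVP, gives this step an electronic reaction energy of -31.2 kcal/mol.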